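`C[C:6]#[N+:3][CH2-:9].COc1ccccc1[C:8]#[C:7]C`

The ring of five atoms in which the bonds change, C6, N3, C9, C8 and C7, is assembled from two molecules in the reaction as drawn: `C[C:6]#[N+:3][CH2-:9].COc1ccccc1[C:8]#[C:7]C>>COc1ccccc1[C:8]1=[C:7](C)[C:6](C)=[N:3][CH2:9]1`. As drawn, from left to right, this step is a 1,3-dipolar cycloaddition of a nitrile ylide to an alkyne. The nitrile ylide offers a chain of three atoms: C6 at one end, N3 in the middle and C9 at the other. It is neutral overall, but its drawing carries a positive formal charge on N3 and a negative formal charge on C9, a methylene end with two hydrogens. A triple bond is drawn between C6 and N3, and a methyl group stands on C6. The alkyne offers C7 and C8, also joined by a drawn triple bond. C7 bears a methyl group, and C8 bears an ortho-methoxyphenyl group, in which the methoxy group stands on the benzene carbon next to the one attached to C8. The product side holds one neutral molecule, a five-membered ring with N3 as its one nitrogen atom, and its drawing has no formal charges. Two bonds form. The new bond C6-C7 joins the methyl-bearing end of the ylide to the methyl-bearing alkyne carbon, and the new bond C9-C8 joins the methylene end to the aryl-bearing alkyne carbon. Both drawn triple bonds are gone: C6-N3 is drawn as a double bond in the product, and so is C7-C8. In this class two molecules become one; both reaction energies are taken between the separate, relaxed molecules of the two sides, the reactant side's energy being taken off the product side's; geometries, harmonic frequencies and energies are all computed at B3LYP-D3(BJ)/def2-SVP in the gas phase. The correction of this step is +5.6 kcal/mol: its reaction energy is -91.3 kcal/mol in electronic energy and -85.7 kcal/mol with zero-point energy. Every vibration keeps some energy even at absolute zero, its zero-point energy; one molecule made from two has more vibrations than the two had together. Class aside, over 22,029 computed steps in which two molecules become one, none larger than 28 non-hydrogen atoms, the middle one of the corrections is +4.5 kcal/mol; four in five stay between +3.4 kcal/mol and +5.6 kcal/mol; a step of an unknown class can go by this: add 4.5 kcal/mol to its electronic reaction energy, give or take 1.1 kcal/mol. That margin comes from the classes counted, most of them cycloadditions, and holds less often outside them. For the 296 steps counted in this class alone the correction has a median of +5.7 kcal/mol and spans +5.4 kcal/mol to +6.4 kcal/mol in four cases of five; the step told here stands inside that range. For a further step of the class: add 5.7 kcal/mol to its electronic reaction energy to obtain the one with zero-point energy; margin 0.7 kcal/mol, as far as that range reaches from the median; such a margin covers the correction alone and says nothing of how accurate either reaction energy is. Worked on this step, the rule by the count of molecules gives -86.8 kcal/mol; computed: -85.7 kcal/mol; 1.1 kcal/mol apart, inside the count's margin of 1.1 kcal/mol. With the class known, -91.3 kcal/mol plus 5.7 kcal/mol comes to -85.6 kcal/mol, which leaves 0.1 kcal/mol to the computed -85.7 kcal/mol, inside the class's margin of 0.7 kcal/mol; on this step the class's rule is the closer of the two.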